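On seeing `C[C:4](C)=[S+:2][O-:8].C[C:1]#[C:5]C(F)F>>C[C:4]1(C)[S:2][O:8][C:5](C(F)F)=[C:1]1C`, the forecaster reasoned that the two methyl groups should make C4 a nucleophilic carbon end, which is probably mistaken, as the nucleophilic end here is more likely the oxygen. As drawn, from left to right, this step is a 1,3-dipolar cycloaddition of a sulfine (a thiocarbonyl oxide) to an alkyne. Partner A is `C[C:4](C)=[S+:2][O-:8]`, which bears S2, C4 and O8, and partner B is `C[C:1]#[C:5]C(F)F`, which bears C1 and C5. The drawn product is a five-membered ring of C4, S2, O8, C5 and C1, with the difluoromethyl group on C5 and a methyl group on C1.

What has to be known about this step? Three things: how long the two new contacts are at the transition state, how high the barrier stands, and where the saddle point lies on the path.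

Take the contacts. The forecaster reasoned that the difluoromethyl group should pull electron density away from the alkyne and leave the larger coefficient of the empty orbital on C1. It concluded that the supposedly nucleophilic C4 should attack there. On the same view O8 was thought to be the less nucleophilic end of partner A, and it was also mistaken for the softer end, though it is the harder one. The forecaster expected the C4-C1 distance at the transition state to be clearly shorter than the O8-C5 distance.

What of the barrier? The forecaster reasoned that a stiff alkyne and the bending of partner A would both cost energy. It reasoned that the difluoromethyl group and the supposedly electron-rich carbon C4 would lower that cost. And the position of the saddle point? The forecaster judged that a strongly exothermic ring closure with both forming bonds still long would place the transition state in the central region.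

How long is a finished bond, to give the contacts a scale? The product end supplies C4-C1 measuring 1.53 Å at the product end of the path and O8-C5 measuring 1.36 Å. The optimised structure of the saddle point has C4-C1 measuring 2.29 Å at the transition state, and the forecast of 2.18 Å for C4-C1 is 0.11 Å shorter than the calculated value and counts as a hit. For the carbon-oxygen contact the same structure has O8-C5 measuring 2.07 Å. The forecast of 2.38 Å for O8-C5 is 0.31 Å longer than the calculated value. The forecast that C4-C1 would be clearly shorter than O8-C5 does not hold: O8-C5 is the shorter contact.

How high is the climb? Before any height means anything, its terms must be fixed: what follows is electronic energy with zero-point energy at ωB97M-V/def2-TZVP on geometries from B3LYP-D3(BJ)/def2-SVP in the gas phase wherever nothing else is named, with each barrier counted from the complex of the two partners. The calculation arrives at a 30.7 kcal/mol barrier in electronic energy with zero-point energy above the complex of the two partners at ωB97M-V/def2-TZVP//B3LYP-D3(BJ)/def2-SVP in the gas phase, and the blind forecast of 19.0 kcal/mol for the barrier in electronic energy with zero-point energy above the complex of the two partners at ωB97M-V/def2-TZVP//B3LYP-D3(BJ)/def2-SVP in the gas phase lies 11.7 kcal/mol under the calculated value. Past the saddle point comes a reaction energy in electronic energy with zero-point energy between the minima at the two ends of the path at ωB97M-V/def2-TZVP//B3LYP-D3(BJ)/def2-SVP in the gas phase that comes to -37.0 kcal/mol.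

Lengths leave open how much of each bond has changed. The charges are IAO charges and the bond orders are of Wiberg's kind, in the IAO basis, at B3LYP-D3(BJ)/def2-SVP. On those terms the calculation shows C4-C1 with a bond order of 0.32 at the transition state and O8-C5 with a bond order of 0.32. C4-C1 has made 32% of its change in bond order, and O8-C5 has made 30% of its change in bond order. What of the bonds already present in the partners? The same structure shows C4-S2 with a bond order of 1.30, C1-C5 with a bond order of 2.40 and S2-O8 with a bond order of 1.13.

Does charge cross between the partners? The calculation assigns a net charge of 0.00 e on partner A at the transition state and a net charge of 0.00 e on partner B at the transition state. Which pair of frontier orbitals lies closer in energy? The gap from the HOMO of partner B to the LUMO of partner A at B3LYP-D3(BJ)/def2-SVP, 6.0 eV, is smaller than the gap from the HOMO of partner A to the LUMO of partner B at B3LYP-D3(BJ)/def2-SVP, 6.6 eV.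

One question remains, and it needs both new bonds at once. On average the two forming bonds stand at 31% of their change in bond order at the transition state. Where on the path, then, does the saddle point lie? The blind forecast that the transition state would be central does not hold: the saddle point is early.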